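The forecaster thought first of a double hydrogen transfer, in which the amine would give two hydrogens to the diazene in one event. The reaction it looked at is `C[NH:7][CH3:5].[H]/[N:2]=[N:1]\C(C)(N)N>>C[N:7]=[CH2:5].CC(N)(N)[NH:1][NH2:2]`.

What do the drawn structures say? In the reactant `C[NH:7][CH3:5]` H7 is bonded to N7 and H5 to C5. In the product `CC(N)(N)[NH:1][NH2:2]` the former H7 is bonded to N1 and the former H5 to N2. Between the two pictures N7-H7 breaks and C5-H5 breaks, while N1-H7 forms and N2-H5 forms. The bond C5-N7 rises to a double bond in `C[N:7]=[CH2:5]`, and N1-N2 drops to a single bond. The six atoms N7, H7, N1, N2, H5 and C5 form a ring at the saddle point.

How high would the barrier be? The forecaster reasoned that two strong bonds to hydrogen would be partly broken at once, and that this should cost energy. It reasoned that the ring would let the electrons shift without a build-up of charge, so the cost should stay within bounds.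

Which hydrogen would be handed over to the greater extent? The forecaster argued that the two amino groups on the carbon next to N1 should make N1 the better taker of hydrogen. It mistakenly thought the bond from C5 to H5 would be stronger than the bond from N7 to H7 (in this amine the C-H bond is slightly the weaker), and so it expected H5 to be the less transferred of the two. The forming N2-H5 distance was expected to exceed the forming N1-H7 distance.

Where would the transition state lie between the two sides? The forecaster expected only a mild release of energy, so it guessed a central transition state.

What does the saddle point look like in the calculation? The geometry has N2-H5 at 1.15 Å and N1-H7 at 1.52 Å and C5-H5 at 1.56 Å and N7-H7 at 1.12 Å at the transition state. For what comes next, bond orders are Wiberg bond orders in the IAO basis and charges are IAO charges, at B3LYP-D3(BJ)/def2-SVP on the data set's geometries. The two forming bonds differ: the bond order of N1-H7 at the transition state, 0.26, is smaller than that of N2-H5, 0.65. Of the two breaking bonds, the bond order of C5-H5 at the transition state, 0.28, is smaller than that of N7-H7, 0.66. The two heavy-atom bonds of the ring show a C5-N7 bond order of 1.31 at the transition state and an N1-N2 bond order of 1.33.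

How far has each transfer come? For H5, N2-H5 has made 70% of its change in bond order, and C5-H5 has made 71% of its change in bond order. For H7, N1-H7 has made 28% of its change in bond order, and N7-H7 has made 29% of its change in bond order. Over the four, on average the four forming and breaking bonds stand at 49% of their change in bond order. The calculation also gives a synchronicity of 0.72 at the transition state.

What are the energies? A word on convention: unless something else is named, an energy here is an electronic energy at B3LYP-D3/TZVP in the gas phase, and a barrier is counted from the separate reactants, each as the data set optimised it on its own. The RGD1 data set reports no path followed from this saddle point at a DFT level; it assigned the saddle point to this reaction with a trained classifier; the energies, at B3LYP-D3/TZVP, are the set's own, and the bond orders and charges are ours, at B3LYP-D3(BJ)/def2-SVP on the set's geometries. The calculation gives a barrier in electronic energy at B3LYP-D3/TZVP in the gas phase (above the separate reactants, each as the data set optimised it on its own) that comes to 33.2 kcal/mol. Between the two sides it gives a reaction energy of -1.5 kcal/mol in electronic energy at B3LYP-D3/TZVP in the gas phase (between the molecules of the two sides, each as the data set optimised it on its own). For the way back it gives a reverse barrier of 34.7 kcal/mol in electronic energy at B3LYP-D3/TZVP in the gas phase (above the separate products, each as the data set optimised it on its own).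

What became of each item? On the barrier: the blind forecast of 32.0 kcal/mol for the barrier in electronic energy at B3LYP-D3/TZVP in the gas phase (above the separate reactants, each as the data set optimised it on its own) came out 1.2 kcal/mol too low, which counts as a hit. On the position of the saddle point: the blind forecast that the transition state would be central holds: this is a central transition state. On the hydrogen that comes from carbon: the blind forecast of 1.40 Å for N2-H5 at the transition state came out 0.25 Å too long. On the hydrogen that comes from nitrogen: the forecast of 1.32 Å for N1-H7 came out 0.20 Å too short. A second calculation, at the more reliable ωB97M-V/def2-TZVP//B3LYP-D3(BJ)/def2-SVP and with each molecule at its lowest located minimum, gives this step a forward barrier of 40.9 kcal/mol.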